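`O=[C:1]1[CH:6]=[C:3](Cl)[C@@H:8]1c1ccco1`

Which bonds have to be made and broken here? You have C1-C8 to break, and C1-C6, C3-C8 and C6-C3 to change in bond order: keep those four in view as you read the reaction, `O=[C:1]1[CH:6]=[C:3](Cl)[C@@H:8]1c1ccco1>>O=[C:1]=[CH:6]/[C:3](Cl)=[CH:8]/c1ccco1`. The step drawn here, read from left to right, is an electrocyclic ring opening of a cyclobutenone to a vinylketene.

Start with the reactant. What do you have? A four-membered ring of C1, C6, C3 and C8. C1 is the carbonyl carbon: it carries its oxygen by a double bond, and its two ring neighbours are C6 and C8. C6 bears one hydrogen and is joined to C3 by the only carbon-carbon double bond of the ring. C3 bears the chlorine. C8 is the saturated ring carbon: it bears one hydrogen and a furyl group, attached through the furan carbon next to the furan oxygen, and it is a stereocentre as drawn.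

What happens to the ring? C1-C8 breaks, and the four-membered ring is gone. C1-C6 rises to a double bond, C6-C3 drops to a single bond, and C3-C8 rises to a double bond.

Where does that leave you in the product? C1 now has two double bonds, one to its oxygen and one to C6: that is the ketene unit. C3-C8 is the new alkene, with the chlorine on C3 and the hydrogen and furyl group on C8. The stereocentre is gone, and the drawn structure places C6 and the furyl group trans across that double bond. Nothing is added and nothing leaves: the two molecules are isomers.

On geometries from B3LYP-D3(BJ)/def2-SVP throughout: electronic energies in the gas phase, with barriers from the minimum at the reactant end of the path. From B3LYP/def2-SVP to B3LYP-D3(BJ)/def2-SVP this step's barrier goes from 16.9 kcal/mol to 16.6 kcal/mol: by -0.3 kcal/mol. Its class, 91 steps computed alike, has a median of -0.6 kcal/mol for that change, with eight of ten from -1.0 kcal/mol to -0.3 kcal/mol: this step lies at the upper edge of that span. For a next step of this class computed alike: add the class's median to the barrier at B3LYP/def2-SVP and allow for 0.4 kcal/mol: so near the sum came to the barrier at B3LYP-D3(BJ)/def2-SVP in eight of ten or more of these steps. Tried on this step: 16.3 kcal/mol expected, 16.6 kcal/mol found at B3LYP-D3(BJ)/def2-SVP: off by 0.3 kcal/mol, inside the allowance.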